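Let us start with what sits on the reacting atoms in `O=[C:6]=[C:4](F)F.CC(=O)[C:1]#[C:7]C(C)(C)C>>CC(=O)[C:1]1=[C:7](C(C)(C)C)[C:4](F)(F)[C:6]1=O`. C4 carries two fluorine atoms, and its neighbour C6 carries the oxygen. At the other end of the board, C1 carries an acetyl group and C7 a tert-butyl group. Partner A is `O=[C:6]=[C:4](F)F`, which bears C4 and C6, and partner B is `CC(=O)[C:1]#[C:7]C(C)(C)C`, which bears C1 and C7. The step drawn here, read from left to right, is a [2+2] cycloaddition of a ketene with an alkyne to a cyclobutenone.

Now we take stock of the bonds as drawn. Two bonds have to form, C4-C7 and C6-C1, and they close a ring. In the same step, C4-C6 drops to a single bond and C1-C7 drops from a triple to a double bond. The product, `CC(=O)C1=C(C(C)(C)C)C(F)(F)C1=O`, is a four-membered ring with the acetyl group and the tert-butyl group on its double bond and the two fluorine atoms beside its ketone carbon.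

That leaves us several open questions. Do the two new bonds grow at one pace? Where on the path does the saddle point lie? Which partner gives electrons, and what does each partner pay to be bent into shape?

We go to the saddle point, a structure with a single imaginary frequency of 275i cm-1. The calculation has C4-C7 at 2.79 Å and C6-C1 at 1.98 Å at the transition state. Set beside these, we have C4-C7 measuring 1.53 Å at the product end of the path and C6-C1 measuring 1.49 Å.

Next we need a yardstick for progress: by bond order is meant the Wiberg bond order in the IAO basis, by charge the IAO charge, at B3LYP-D3(BJ)/def2-SVP. The optimised structure has C4-C7 with a bond order of 0.07 at the transition state and C6-C1 with a bond order of 0.32. On that scale, C4-C7 stands at 7% of its change in bond order, and C6-C1 stands at 31% of its change in bond order. Along the path C4-C7 lags behind C6-C1.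

And what about the two bonds that lose order? Here we read C4-C6 with a bond order of 1.50 at the transition state and C1-C7 with a bond order of 2.39. So where are we on the path? This is an early transition state. The path runs in two stages through a single transition state, with no minimum between them.

Let us turn to the electrons, taking the atoms of the bond C6-C1 one at a time. The carbon from partner A shows C6 with a charge of 0.33 e at the reactant end of the path and C6 with a charge of 0.26 e at the transition state. Its counterpart in partner B shows C1 with a charge of -0.13 e at the reactant end of the path and C1 with a charge of -0.08 e at the transition state.

What about the cost of bending? From here on we count energies, and the setting, unless another is named: free energy (low modes after Grimme, 1 M), ωB97M-V/def2-TZVP//B3LYP-D3(BJ)/def2-SVP, the gas phase, with a barrier measured from the separated molecules. The electronic distortion energy of partner A at B3LYP-D3(BJ)/def2-SVP in the gas phase, 14.6 kcal/mol, is larger than that of partner B, 2.5 kcal/mol. Opposite this bill stands an electronic interaction energy of -17.9 kcal/mol between the two distorted partners at the transition state at B3LYP-D3(BJ)/def2-SVP in the gas phase.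

How high is the climb, then? The calculation gives a 16.2 kcal/mol barrier at ωB97M-V/def2-TZVP//B3LYP-D3(BJ)/def2-SVP in the gas phase, in free energy (low modes after Grimme, 1 M), above the separated molecules. And where does the step end? The computed answer is a -58.1 kcal/mol reaction energy at ωB97M-V/def2-TZVP//B3LYP-D3(BJ)/def2-SVP in the gas phase, in free energy (low modes after Grimme, 1 M), between the separate, relaxed molecules of the two sides.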